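The question: for the step `F[C:6]F.COC(OC)[CH:2]=[C:5](C)C>>COC(OC)[C@H:2]1[C:6](F)(F)[C:5]1(C)C`, which bonds change, what does the transition state look like, and how high is the barrier?

The frontier orbitals of the two reactants open the answer, and here partner A is `F[C:6]F`, which bears C6, and partner B is `COC([CH:2]=[C:5](C)C)OC`, which bears C2 and C5. The calculation places the HOMO of partner A at -8.2 eV at B3LYP-D3(BJ)/def2-SVP and the LUMO of partner A at -2.4 eV at B3LYP-D3(BJ)/def2-SVP. Partner B has the HOMO of partner B at -6.7 eV at B3LYP-D3(BJ)/def2-SVP and the LUMO of partner B at 0.2 eV at B3LYP-D3(BJ)/def2-SVP. Which pairing of a filled with an empty orbital lies closer? The gap from the HOMO of partner A to the LUMO of partner B at B3LYP-D3(BJ)/def2-SVP, 8.4 eV, is larger than the gap from the HOMO of partner B to the LUMO of partner A at B3LYP-D3(BJ)/def2-SVP, 4.3 eV.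

As drawn, from left to right, this step is an addition of a singlet carbene to an alkene (cyclopropanation).

Now the structures. C6 carries two fluorine atoms. C2 carries a hydrogen and a carbon with two methoxy groups, and C5 carries two methyl groups. The bonds C6-C2 and C6-C5 form, and C2-C5 drops to a single bond. The product `COC(OC)[C@@H]1C(C)(C)C1(F)F` holds a three-membered ring. Does the path pass through an intermediate? Along the path the bonds change in one stage.

How long are the forming bonds at the saddle point? The optimised structure, with a single imaginary frequency of 322i cm-1, has lengths of 1.99 Å for C6-C2 and 2.57 Å for C6-C5 at the transition state. How far have the bonds changed? By bond order is meant the Wiberg bond order in the IAO basis, by charge the IAO charge, at B3LYP-D3(BJ)/def2-SVP. The same structure has a C6-C2 bond order of 0.44 at the transition state, a C6-C5 bond order of 0.30 and a C2-C5 bond order of 1.46. Where between reactant and product does this point lie? This is an early transition state, and on average the two forming bonds stand at 36% of their change in bond order at the transition state. Which partner gives electrons? Partner B has given up 0.19 e of charge at the transition state, and partner A has taken up 0.19 e of charge at the transition state.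

What does it cost to bend each partner into shape? What follows is free energy (harmonic, 1 atm) at ωB97M-V/def2-TZVP on geometries from B3LYP-D3(BJ)/def2-SVP in the gas phase wherever nothing else is named, with each barrier counted from the complex of the two partners. For the bending itself, the electronic distortion energy of partner B at B3LYP-D3(BJ)/def2-SVP in the gas phase, 6.4 kcal/mol, is larger than that of partner A, 1.6 kcal/mol. Next comes an electronic interaction energy of -10.1 kcal/mol between the two distorted partners at the transition state at B3LYP-D3(BJ)/def2-SVP in the gas phase.

How high is the step, and where does it end? The calculation gives a 12.5 kcal/mol barrier in free energy (harmonic, 1 atm) above the complex of the two partners at ωB97M-V/def2-TZVP//B3LYP-D3(BJ)/def2-SVP in the gas phase. The path ends with a reaction energy of -40.8 kcal/mol in free energy (harmonic, 1 atm) between the minima at the two ends of the path at ωB97M-V/def2-TZVP//B3LYP-D3(BJ)/def2-SVP in the gas phase.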